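`CC(=O)[C:1]1=[CH:4][CH:5]=[CH:2][S:8][C:7]1(C)C`

The saturated ring carbon C7 carries two methyl groups and is bonded to S8; next to it stands C1, which carries an acetyl group. The ring has six atoms: S8, C2, C5, C4, C1 and C7. C2, C5 and C4 each carry one hydrogen, and the two ring double bonds are C1-C4 and C5-C2. The step as drawn is `CC(=O)[C:1]1=[CH:4][CH:5]=[CH:2][S:8][C:7]1(C)C>>CC(=O)[C:1](/[CH:4]=[CH:5]\[CH:2]=[S:8])=[C:7](C)C`. As drawn, from left to right, this step is a six-electron ring opening of a 2H-thiopyran, in which the bond from sulfur to the saturated ring carbon breaks, to an open-chain thiocarbonyl compound with a cis middle double bond. One bond breaks, S8-C7. In the drawn structures, C7-C1, C4-C5 and S8-C2 each rise to a double bond, and C1-C4 and C5-C2 each drop to a single bond. The acetyl group stays on C1, and C7 keeps both methyl groups.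

From the structures one would expect a single smooth stage. The forecaster pictured one cyclic transition state in which S8-C7 would stretch while the two double bonds would slide around the ring, with no intermediate. The forecaster reasoned that the two methyl groups should lower the barrier by stabilizing the partially positive or radical-like character expected at C7. The forecaster argued that the acetyl group should help too, since it could delocalize electron density building on C1. The forecaster judged that the weak carbon-sulfur double bond of the open chain would not compensate for the lost single bond, so it expected an uphill reaction. Such an opening should place the transition state close to the product side and make it late. The forecaster concluded that the weak carbon-sulfur single bond and the substituents should offset part of that cost.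

Unless the sentence names something else, read every energy as electronic energy at B3LYP-D3(BJ)/def2-SVP in the gas phase and every barrier as measured from the minimum at the reactant end of the path. Bond orders are Wiberg bond orders in the IAO basis and charges are IAO charges. The bond to watch along the path is S8-C7. In the calculation, once 4% of the stretch of the path in which the bonds change lies behind, the electronic energy at B3LYP-D3(BJ)/def2-SVP in the gas phase has come to 7.0 kcal/mol above the minimum at the reactant end of the path; S8-C7 measures 2.00 Å (bond order 0.88). Then, for S8-C7 again, once 49% of that stretch lies behind, the energy has come to 22.1 kcal/mol; S8-C7 measures 2.54 Å (bond order 0.42). The calculation gives a 21.4 kcal/mol reaction energy at B3LYP-D3(BJ)/def2-SVP in the gas phase, in electronic energy, between the minima at the two ends of the path. At what point of the stretch does S8-C7 reach the midpoint of its change? S8-C7 reaches half of its change at 44% of the stretch of the path in which the bonds change. Where does the transition state lie? The transition state is reached at 69% of that stretch. The blind forecast that the transition state would be late holds: judged by how far the bond change has come at the transition state, 81% (under 40% early, over 60% late), the transition state is late; the per cent of the stretch says where it lies on the way, which is another measure. As for the shape of the path, the blind forecast that the path would run in one stage does not hold: the path runs in two stages through a single transition state, with no minimum between them. How high is the pass? The computed climb comes out as a 30.4 kcal/mol barrier at ωB97M-V/def2-TZVP//B3LYP-D3(BJ)/def2-SVP in the gas phase, in electronic energy, above the minimum at the reactant end of the path. Beside it stands a 23.4 kcal/mol barrier at B3LYP-D3(BJ)/def2-SVP in the gas phase, in electronic energy, above the minimum at the reactant end of the path. The blind forecast of 28.0 kcal/mol for the barrier in electronic energy above the minimum at the reactant end of the path at B3LYP-D3(BJ)/def2-SVP in the gas phase turned out 4.6 kcal/mol too high.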